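Look first at what sits on the reacting atoms. In the diene `[CH2:1]=[CH:9][C:5](=[CH2:2])Cl` the chlorine stands on C5, an inner carbon, while C1 and C2 are plain methylene ends. In its partner `[CH2:6]=[C:3](SC)C(=O)OC` the carbon C3 bears both the ester group and the methylthio group, and C6 is a bare methylene end. What must happen? C1-C3 forms and C2-C6 forms, C9-C5 rises to a double bond while C1-C9, C2-C5 and C3-C6 drop to single bonds, and you arrive at `COC(=O)[C@]1(SC)CC=C(Cl)CC1`, a ring as drawn of six carbons. At the saddle point the reacting atoms form a ring of six atoms, the approach is endo, and the ester carbonyl group is s-cis to the reacting double bond beside it.

How high would you place the climb from the drawings alone? The forecaster reasoned that the ester group pulls electron density from the alkene and helps it accept. It thought that the methylthio group gives some of this back. The forecaster judged that making C3 quaternary should cost something, and it thought the chlorine would help the diene a touch. A climb somewhat above that of a plain acrylate with butadiene was expected. For the reaction energy the forecaster argued that two pi bonds would be traded for two sigma bonds, and that the quaternary carbon would take a part of the gain away.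

Now you need a convention: what follows is electronic energy at ωB97M-V/def2-TZVP on geometries from B3LYP-D3(BJ)/def2-SVP in the gas phase wherever nothing else is named, with each barrier counted from the separated molecules. On those terms the saddle point stands for a barrier of 20.0 kcal/mol in electronic energy above the separated molecules at ωB97M-V/def2-TZVP//B3LYP-D3(BJ)/def2-SVP in the gas phase. On the height, the blind forecast of 21.0 kcal/mol for the barrier in electronic energy above the separated molecules at ωB97M-V/def2-TZVP//B3LYP-D3(BJ)/def2-SVP in the gas phase lies 1.0 kcal/mol over the calculated value and counts as a hit. The two sides of the equation are separated by a -48.0 kcal/mol reaction energy in electronic energy between the separate, relaxed molecules of the two sides at ωB97M-V/def2-TZVP//B3LYP-D3(BJ)/def2-SVP in the gas phase. The blind forecast of -37.0 kcal/mol for the reaction energy in electronic energy between the separate, relaxed molecules of the two sides at ωB97M-V/def2-TZVP//B3LYP-D3(BJ)/def2-SVP in the gas phase lies 11.0 kcal/mol over the calculated value.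

Is that one barrier the only honest number for this saddle point? It is one of several. Start with the vibrations: going from electronic energy to electronic energy with zero-point energy at B3LYP-D3(BJ)/def2-SVP in the gas phase raises the barrier, counted from the separated molecules, by 1.4 kcal/mol. With thermal terms you get a barrier of 21.1 kcal/mol in enthalpy above the separated molecules at ωB97M-V/def2-TZVP//B3LYP-D3(BJ)/def2-SVP in the gas phase. Next in line is a barrier of 34.4 kcal/mol in free energy (harmonic, 1 atm) above the separated molecules at ωB97M-V/def2-TZVP//B3LYP-D3(BJ)/def2-SVP in the gas phase. The standard state of a free energy names the concentration or pressure at which every species is taken, and for dissolved species the custom is one mole per litre. Changing only that choice, the calculation yields a barrier of 32.5 kcal/mol in free energy (harmonic, 1 M) above the separated molecules at ωB97M-V/def2-TZVP//B3LYP-D3(BJ)/def2-SVP in the gas phase. And what if the low modes are handled after Grimme? Then the same saddle point carries a barrier of 35.2 kcal/mol in free energy (low modes after Grimme, 1 atm) above the separated molecules at ωB97M-V/def2-TZVP//B3LYP-D3(BJ)/def2-SVP in the gas phase.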